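I start with what is drawn. One partner is `C=C[C:6]#[N+:5][O-:3]`. C6 carries a vinyl group on one side and is triply bonded to N5 on the other. N5 has the formal positive charge, and O3, at the end of the chain, has the negative one. The second partner is `C[C:7](C)=[CH:2]Cl`. Its double bond joins C7 and C2. C7 holds two methyl groups. C2 holds one chlorine and one hydrogen.

Now the product, `C=C[C:6]1=[N:5][O:3][C@H:2](Cl)[C:7]1(C)C`. I trace the ring atom by atom: C6, N5, O3, C2, C7, and round again to C6. That is a ring of five atoms. The vinyl group still hangs on C6, the two methyl groups are still on C7, and the chlorine is still on C2, now next to the ring oxygen.

I list the changes. C6-C7 forms. O3-C2 forms. C7-C2 drops to a single bond. The triple bond at C6-N5 is drawn as a double bond in the product. At the transition state the reacting atoms form a ring of five atoms.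

That leaves me with questions. Do the two new bonds change at one pace, or one after the other? Where on the path does the transition state lie? How high is the barrier?

I need conventions in place to follow the path. For the energies, what follows is electronic energy at B3LYP-D3(BJ)/def2-SVP in the gas phase wherever nothing else is named, with each barrier counted from the complex of the two partners. For the bonds, the bond orders are of Wiberg's kind, in the IAO basis.

I begin at the reactant end and look at the two gaps that must close, carbon to carbon and oxygen to carbon. In the calculation, 3% into the stretch of the path in which the bonds change, the electronic energy at B3LYP-D3(BJ)/def2-SVP in the gas phase stands at 15.3 kcal/mol above the complex of the two partners; C6-C7 is 2.52 Å long (bond order 0.07), O3-C2 is 2.56 Å long (0.06).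

Next I want the top of the path. Where is it? By the computed path, the transition state lies at 30% of the stretch of the path in which the bonds change. How high is it? The climb comes out as a barrier of 21.9 kcal/mol in electronic energy above the complex of the two partners at B3LYP-D3(BJ)/def2-SVP in the gas phase. On the same geometries, a second treatment of the energy gives a barrier of 24.6 kcal/mol in electronic energy above the complex of the two partners at ωB97M-V/def2-TZVP//B3LYP-D3(BJ)/def2-SVP in the gas phase.

I move on, past the top, toward the product end. I keep my eye on the same two contacts and on the energy. There, 75% into the stretch of the path in which the bonds change, the electronic energy at B3LYP-D3(BJ)/def2-SVP in the gas phase stands at 5.3 kcal/mol below the complex of the two partners; C6-C7 is 1.67 Å long (bond order 0.87), O3-C2 is 1.87 Å long (0.68).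

One question is still open, the sequence of the two new bonds. I look at where each one reaches its midpoint. The calculation finds that C6-C7 is half changed at 41% of the stretch of the path in which the bonds change, while O3-C2 is half changed at 56% of that stretch. As for the sequence, along the path O3-C2 lags behind C6-C7.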